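In the step `C([CH:8]=[CH2:4])N(C(=O)C)c1c(ccc([c:1]1)NC(=O)/C=C/c1cc(c(cc1)O)O)OCC(=O)O>>C(/C=C/c1cc(O)c(O)cc1)(=O)Nc1ccc(c2N(C[C@H:8]([c:1]21)[CH2:4])C(C)=O)OCC(=O)O`, C1 is the aromatic ring carbon that carries neither hydrogen nor substituent, and the unpaired electron is drawn on it. One ring neighbour of C1 bears an amide nitrogen that holds an acetyl group and the allyl group. The other ring neighbour bears a second amide nitrogen, the one with the dihydroxyphenyl acryloyl chain. Two ring bonds from C1, a neighbouring ring carbon carries the oxygen of the carboxymethoxy group. In the allyl group, C8 is the inner alkene carbon, attached to the methylene on nitrogen, and C4 is the terminal methylene.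

What happens here is an attack of an aryl radical on an allyl group that makes a five-membered ring.

C8-C1 is the one bond that forms, and no bond is drawn as breaking. C4-C8 drops to a single bond, and in the product the unpaired electron is drawn on C4. How close are C8 and C1 in the transition structure, and how does C4-C8 compare there with its length in the reactant?

The reactant geometry has C4-C8 of length 1.32 Å at the reactant end of the path. The optimised saddle point has C8-C1 at 2.30 Å at the transition state, with C4-C8 measuring 1.34 Å at the saddle point. Two more lengths complete the comparison: C8-C1 measuring 1.52 Å at the path's end, and C4-C8 measuring 1.48 Å at the end of the path.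

How high is the barrier, and where does the step finish in energy? For the energies, gas-phase free energy (298 K and 1 atm, Grimme's treatment of low modes) is meant, counted from the minimum on the reactant side. The origin of structures and energies is the neural network potential OrbMol v2. For this ring closure the calculation arrives at a barrier that comes to 3.8 kcal/mol. The overall step comes with a reaction energy of -32.2 kcal/mol between the minima at either end. The path was traced from one starting conformer. The potential approximates ωB97M-V in def2-TZVPD.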